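`c1coc(C[C:7][F:1])c1.CC[SiH3:8]`

Fluorine, as F1, and a methylene group linked to a furan ring sit on the reacting carbon C7, and an ethyl group sits on the reacting silicon Si8: `c1coc(C[C:7][F:1])c1.CC[SiH3:8]>>CC[SiH2:8][C@H:7](Cc1ccco1)[F:1]`.

The step drawn here, read from left to right, is an insertion of a singlet carbene into the Si-H bond of a hydrosilane.

What are the two molecules on the left? One is `[F:1][C:7]Cc1ccco1`, in which C7 is drawn with two bonds and carries no hydrogen. Its methylene group joins C7 to the ring carbon next to the ring oxygen. The furan is a five-membered ring with one oxygen atom. The other molecule is `CC[SiH3:8]`, ethylsilane, with three hydrogens on Si8, and H8 is one of them.

What stands on the right? A single molecule, `CC[SiH2][C@@H](F)Cc1ccco1`, holds every atom of the two molecules on the left.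

Does any species carry a formal charge? None of the three is drawn with one.

Which bonds differ between the two sides? Two bonds are new on the product side: C7-Si8 forms between the two molecules, and C7-H8 forms at the carbon. One bond is gone: Si8-H8 breaks.

What does the drawing show at the reacting atoms on the product side? C7 is a stereocentre there, and one configuration is drawn at it. Si8 holds two hydrogens.

A reaction energy here is the product side's energy less the reactant side's, taken between the separate, relaxed molecules of the two sides; the geometries, the harmonic frequencies and the energies all come from one level, B3LYP-D3(BJ)/def2-SVP in the gas phase; throughout this class two molecules become one; ideal gases, 1 atm for each species, 298.15 K: so the free energies are defined; the entropy term is the step's change of entropy times minus the temperature, and entropy that is lost gives that term a plus sign.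

This step has an electronic reaction energy of -85.3 kcal/mol; in free energy it stands at -67.2 kcal/mol: a correction of +18.1 kcal/mol.

Two molecules end as one, so free motion has turned into vibration: the entropy term alone comes to +13.0 kcal/mol; zero-point energy and thermal enthalpy make up the other +5.1 kcal/mol of the correction.

Leaving the class aside and counting all 30,148 computed steps in which two molecules become one, none larger than 28 non-hydrogen atoms, the correction has a median of +18.1 kcal/mol, and four in five lie between +16.0 kcal/mol and +19.8 kcal/mol; for a similar step of a class not counted here the rule by the count of molecules says: add 18.1 kcal/mol to its electronic reaction energy; margin 2.1 kcal/mol. That margin comes from the classes counted, most of them cycloadditions, and does not hold for every class: many steps that join two molecules add only about 15 kcal/mol.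

+16.6 kcal/mol is the median correction of 41 counted steps of this one class; four in five of them lie from +15.4 kcal/mol to +18.3 kcal/mol; the step told here stands inside that range.

The class's rule gives a further step's reaction energy in free energy as its electronic reaction energy plus 16.6 kcal/mol, and its margin is 1.7 kcal/mol (that range's widest reach from the median: at least four in five of the counted corrections are inside that margin); both margins are on the correction between the two kinds of energy, neither on the level's own error.

On this step the rule by the count of molecules gives -67.2 kcal/mol, which is the computed value to the tenth.

With the class's median instead, -85.3 kcal/mol plus 16.6 kcal/mol makes -68.7 kcal/mol, 1.5 kcal/mol away from the computed -67.2 kcal/mol, inside the class's margin of 1.7 kcal/mol; on this step the rule by the count of molecules is the closer of the two.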